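`C[C:2]1=[C:6](F)[CH2:7][S:8](=O)(=O)[CH2:1]1>>C[C:2]([C:6](F)=[CH2:7])=[CH2:1].O=[S:8]=O`

`C[C:2]1=[C:6](C(F)(F)F)[CH2:7][S:8](=O)(=O)[CH2:1]1>>C[C:2]([C:6](C(F)(F)F)=[CH2:7])=[CH2:1].O=[S:8]=O`

As drawn, from left to right, either reaction is a cheletropic loss of sulfur dioxide from a 3-sulfolene to a diene.

The one change between the two structures stands on C6: the fluoro member carries a fluorine atom there, and the trifluoromethyl member carries a trifluoromethyl group. All else in the drawing is shared. Each reactant is a five-membered cyclic sulfone with one double bond in the ring. Read round the ring, S8 is joined to C7, C7 to C6, C6 to C2, C2 to C1, and C1 back to S8. C7 and C1 are methylene carbons, C6 and C2 share the ring double bond, C2 bears a methyl group, and S8 bears two oxygen atoms. In both members two bonds break, C7-S8 and C1-S8, and no two atoms become newly bonded. C7-C6 rises to a double bond, C2-C1 rises to a double bond, and C6-C2 drops to a single bond. The varied group sits on neither end of a breaking bond: C6 stands next to C7, which loses its bond to S8. The products are sulfur dioxide, which holds S8 and its two oxygen atoms, and an open-chain diene that keeps the methyl group on C2 and the varied group on C6.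

The numbers compared are electronic energies in the gas phase; the geometries come from B3LYP-D3(BJ)/def2-SVP for both levels; a gap is called only where it is larger than 1.0 kcal/mol; the zero of both barriers is the reactant at its lowest located minimum.

The fluoro member's barrier stands at 20.0 kcal/mol and the trifluoromethyl member's at 20.9 kcal/mol at B3LYP-D3(BJ)/def2-SVP: the two lie 0.9 kcal/mol apart, too close to call.

At B3LYP-D3(BJ)/def2-TZVP one finds a barrier of 25.7 kcal/mol for the fluoro member and of 26.9 kcal/mol for the trifluoromethyl member; the fluoro member's is the lower by 1.2 kcal/mol.

The change from B3LYP-D3(BJ)/def2-SVP to B3LYP-D3(BJ)/def2-TZVP moves the fluoro member's barrier by +5.7 kcal/mol and the trifluoromethyl member's by +6.0 kcal/mol; with its sign, as the trifluoromethyl member's barrier less the fluoro member's, the gap reads +0.9 kcal/mol and then +1.2 kcal/mol: a move of 0.3 kcal/mol.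

For the 397 pairs counted in this class, which 293 reactions make up, the sizes of the moves have these medians: 5.1 kcal/mol for a barrier, 0.5 kcal/mol for a gap; for eight of ten gaps the move is 1.2 kcal/mol or less; of the 225 pairs whose gap is called at B3LYP-D3(BJ)/def2-SVP, the order is kept at B3LYP-D3(BJ)/def2-TZVP by 183, turned round by none and too close to call for 42; this pair is among those counted.

When a further pair of the class is taken up, the gap at B3LYP-D3(BJ)/def2-TZVP is usually found within 1.2 kcal/mol of the gap at B3LYP-D3(BJ)/def2-SVP; a barrier by itself moves by 5.1 kcal/mol in the median, at least twice as far as a gap (0.5 kcal/mol); none of these numbers says how accurate either level is.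

Worked on this pair: a move of 0.3 kcal/mol, within the 1.2 kcal/mol that eight of ten keep; too close to call at B3LYP-D3(BJ)/def2-SVP, the pair's order is called at B3LYP-D3(BJ)/def2-TZVP: the fluoro member has the lower barrier.

How often such an estimate holds was counted on some computed cases of the class; for further cases it may hold less often.

On the same geometries the more reliable ωB97M-V/def2-TZVP gives barriers of 33.9 kcal/mol for the fluoro member and 34.9 kcal/mol for the trifluoromethyl member.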